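`CS(=O)(=O)/[CH:9]=[CH:7]/[CH:3]=[CH2:2].C=C[CH:4]=[O:8]`

Two bonds have to be made here: C9-C4 forms, joining one end of a diene to an aldehyde carbon, and C2-O8 forms, joining the opposite end of that diene to the aldehyde oxygen. None has to be broken outright. C9-C7 drops to a single bond, C3-C2 drops to a single bond and C4-O8 drops to a single bond, whereas C7-C3 rises to a double bond. The diene is `CS(=O)(=O)/[CH:9]=[CH:7]/[CH:3]=[CH2:2]`, an open chain of four carbons that runs C9, C7, C3, C2. C2 is an unsubstituted methylene end. C9, the opposite end, carries one hydrogen and a methylsulfonyl group, attached through its sulfur atom, and that group is drawn trans to the rest of the chain. C7 and C3, the two inner carbons, each carry one hydrogen. The second molecule is propenal, `C=C[CH:4]=[O:8]`. Its aldehyde carbon C4 carries one hydrogen, the oxygen O8 and a vinyl group, whose own double bond lies outside the labelled atoms and stands unchanged in the product. Every atom of both molecules ends up in one product, `C=C[C@@H:4]1[C@H:9](S(C)(=O)=O)[CH:7]=[CH:3][CH2:2][O:8]1`. This is a dihydropyran, a six-membered ring with one oxygen atom, and the ring runs O8, C4, C9, C7, C3, C2 and back to O8. The vinyl group stays on C4, the ring carbon bonded to O8. The methylsulfonyl group stays on C9, the neighbouring ring carbon, so the two groups stand on adjacent ring atoms. C2 is now a ring methylene bonded to O8, and the ring double bond joins C7 and C3. C4 and C9 are both stereocentres in the product as drawn.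

A card of this reaction's class is counted over 33 reactions that we have computed ourselves, each with a path that joins its two ends; each is, as drawn, a hetero-Diels-Alder reaction of a diene with a heterodienophile; all of them are computed here along the path that takes the endo approach, and pair butadiene or a 1-substituted open-chain diene with an aliphatic aldehyde. At ωB97M-V/def2-TZVP//B3LYP-D3(BJ)/def2-SVP in the gas phase, all energies are electronic; a barrier counts from the separated molecules. From 22.6 kcal/mol to 29.4 kcal/mol run the middle eight tenths of the card's barriers; the median of all is 26.2 kcal/mol. The card's test on itself: each member is left out in turn and given the median of the others; the mean absolute error is 2.4 kcal/mol, and 55% of the estimates lie within two kcal/mol. The card's estimate for this reaction, made without it, comes to 26.4 kcal/mol. The calculation gives a barrier of 25.1 kcal/mol. This barrier lies inside the span in which eight of ten of the card's barriers lie. At 1.3 kcal/mol too high, the estimate's miss is smaller than the card's mean error of 2.4 kcal/mol. At the saddle point, for C9-C4 the card's middle eight tenths run from 1.99 Å to 2.15 Å, the card's estimate is 2.06 Å, the calculated length 2.17 Å; for C2-O8 the card's middle eight tenths run from 1.87 Å to 2.05 Å, the card's estimate is 1.98 Å, the calculated length 1.85 Å. As judged by how far its bonds have changed, the saddle point is central.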